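Notes to self, reading the drawing ahead of anything else. In `Cl[C:6]#[N+:2][N-:8]c1ccccc1` a chlorine sits on C6 and a phenyl group sits on N8, with N2 between those two atoms; N2 bears a formal plus charge and N8 a formal minus charge. In `O=C[CH:4]=[CH2:3]` an aldehyde group sits on C4, and C3 is a methylene end. The right-hand side is a single molecule, `O=C[C@@H:4]1[C:6](Cl)=[N:2][N:8](c2ccccc2)[CH2:3]1`. As drawn, from left to right, this step is a 1,3-dipolar cycloaddition of a nitrile imine to an alkene.

Two bonds form: C6-C4 and N8-C3. They join the two molecules into a ring of five atoms, made up of C4, C6, N2, N8 and C3. On the bonds that are gone: C4-C3 drops to a single bond, which takes away the alkene of the right-hand partner. C6-N2 is drawn triple on the left and double on the right. The formal charges on N2 and N8 are gone as well, and the product is drawn neutral at every atom. C6 now has chlorine, N2 and C4 as neighbours. N8 has its phenyl group, N2 and C3. C4 has four different neighbours, namely a hydrogen, the aldehyde carbon, C6 and C3, and the product is drawn as one enantiomer at that centre.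

Electronic energies in the gas phase are used throughout; one set of geometries, optimised at B3LYP-D3(BJ)/def2-SVP, serves both levels; each reaction energy is taken between the separate, relaxed molecules of the two sides. From M06-2X/def2-TZVP to ωB97M-V/def2-TZVP this step's reaction energy goes from -68.9 kcal/mol to -72.1 kcal/mol: the reaction energy shifts by -3.2 kcal/mol. For this class (323 counted steps), the same change of level shifts the reaction energy by -3.4 kcal/mol in the median, by -4.1 kcal/mol to -2.9 kcal/mol in eight of ten; this step is among those counted and lies inside that span. On a further step of the class, the class's rule gives its reaction energy at ωB97M-V/def2-TZVP as the one at M06-2X/def2-TZVP less 3.4 kcal/mol, allowing 0.7 kcal/mol (how far the span above reaches from its median); such a margin covers the move from one level to the other and says nothing of the error left at the second. Applied to this step, the rule turns -68.9 kcal/mol into -72.3 kcal/mol (less 3.4 kcal/mol), where ωB97M-V/def2-TZVP gives -72.1 kcal/mol; 0.2 kcal/mol apart, inside the margin.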